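How high does the climb go when this iridium complex hands two hydrogens to a ketone? Begin with the groups next to the metal, shown here: `CC1(C)C/C=C(/C=O)CC[C@@H]2[C@@H]1C[C:6](=[O:2])[C@@]2(C)O.[IrH+:5]<-1<-2<-3<-4<-5(<-[cH]6[cH-]4[cH]3[cH]1[cH]62)[N:3](S(C)(=O)=O)CC[NH2:7]5>>CC1(C)C/C=C(/C=O)CC[C@@H]2[C@@H]1C[C@H:6]([OH:2])[C@@]2(C)O.[Ir+:5]<-1<-2<-3<-45(<-[cH]6[cH]4[cH]1[cH]3[cH-]26)[NH:7]CC[N:3]5S(=O)(=O)C`

At the start Ir5 holds cyclopentadienyl and a mesylated ethylenediamine. Ir5 also holds hydride H5, and amine N7, joined to the metal, holds H7. The charges drawn on the metal and on its ring cancel, and the complex is neutral. The other partner carries its ketone at C6, with O2 on that carbon, in a ring and next to a carbon holding a methyl and a hydroxyl. The step is the reduction of a carbonyl group by an iridium hydride and the amine bound beside it. The two molecules form a single complex at the start and at the end. A neural network potential named OrbMol v2 supplied both geometries and energies. As the drawing has it, C6-H5 and O2-H7 form while Ir5-H5 and N7-H7 break.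

The forecaster was given the structures, the type of step, the method and a remark on the start, but no number. The forecaster pictured one concerted delivery through a ring of atoms, with the ketone staying off the metal and hydride H5 running ahead of proton H7. It judged that the plain ring and the mesyl group left iridium short of electrons, which made the hydride less eager but H7 more acidic, and it took the firm hold of iridium on H5 as a reason for some added height. It reasoned that the ketone carbon, held in a strained ring, gained from turning tetrahedral (a mistaken premise, since in a cyclopentanone that change usually adds eclipsing strain), while the neighbouring carbon with its methyl and hydroxyl crowded the approach. That hydroxyl was thought able to help O2 or the sulfonyl oxygens, yet the start enjoyed the same help, and the forecaster settled on a modest barrier. It saw the finish as an amido complex propped up by N7 donating to iridium and by the new alcohol reaching back to N7, and with a well-bound start it called the step slightly uphill. It reasoned that a mildly uphill step suggested a saddle point central to somewhat late, with H5 well on its way to C6 and only somewhat removed from Ir5.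

Turn now to the calculated path. OrbMol v2 aims to copy ωB97M-V/def2-TZVPD, and a small network trained at that level on like steps corrected its electronic energies. Zero-point energy is missing from the electronic energies, while a hydrogen moves in this step. The measure is gas-phase electronic energy, from the starting minimum. The path passes through a saddle point 16.9 kcal/mol above the start. The start is one located arrangement of the partners, in one conformer, which need not be the lowest. The guess for the barrier, 11.0 kcal/mol, came out 5.9 kcal/mol too low. The second minimum sits 2.5 kcal/mol above the first. That leaves 14.4 kcal/mol for the reverse step. On end minus start the forecaster said 4.0 kcal/mol, which is 1.5 kcal/mol too high.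

Now follow the hydride along the path. The hydride still bridges metal and carbon at the saddle point, nearer to carbon, while the proton is on the move. At the outset Ir5-H5 is 1.59 Å, at the top 1.93 Å, and C6-H5 is 1.21 Å at the top and 1.09 Å at the finish. For C6-H5 in the transition state the forecast stood at 1.60 Å, 0.39 Å too long, and for Ir5-H5 at the saddle point the forecast was 1.72 Å, 0.21 Å too short. Then take H7, the second traveller. N7-H7 is 1.02 Å at the outset and 1.16 Å at the top. No length is given for O2-H7 in the transition state, where the method is less certain. At the finish O2-H7 is 0.98 Å. Two angles describe the bridge: the angle Ir5-H5-C6 measures 153° at the top, and at the top the angle N7-H7-O2 comes to 166°. The ketone group ends as an alcohol group. O2-C6 measures 1.33 Å at the top, against 1.21 Å at the outset and 1.42 Å at the finish. Last, return to where we began, beside the metal. At the outset Ir5-N7 is 2.14 Å, at the top 2.09 Å, at the finish 1.97 Å, and Ir5-N3 moves from 2.09 Å at the outset to 2.05 Å at the top and to 1.99 Å at the finish.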